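Take the step as drawn, `C[C:2]1=[CH:5][C:4](=O)[C@@H:1]1c1ccncc1>>C/[C:2]([CH:5]=[C:4]=O)=[CH:1]\c1ccncc1`, and start with the groups at the reacting atoms. C1 carries one hydrogen and a pyridine ring, attached through the carbon opposite the ring nitrogen. Its neighbour C2 carries a methyl group, C5 carries one hydrogen, and C4 carries the carbonyl oxygen. The step drawn here, read from left to right, is an electrocyclic ring opening of a cyclobutenone to a vinylketene. What is the reactant, then? It is a four-membered ring of C1, C2, C5 and C4, a cyclic ketone with its one ring double bond drawn between C2 and C5, and C1 is its stereocentre. Which bond goes? C4-C1 breaks, the single bond joining the carbonyl carbon to the carbon that holds the pyridine ring, so the ring opens. What do you find in the product? It is an open chain with two new double bonds: C4-C5 rises to a double bond and C2-C1 rises to a double bond, while C5-C2 drops to a single bond. C4 now bears its oxygen and C5 through two double bonds, and C1, no longer a stereocentre, bears a hydrogen and the pyridine ring at the end of the new alkene. Gas phase, electronic energies, barriers from the minimum at the reactant end of the path; the geometries come from B3LYP-D3(BJ)/def2-SVP. This step's barrier reads 20.7 kcal/mol at B3LYP/def2-SVP and 20.6 kcal/mol at B3LYP-D3(BJ)/def2-SVP, a move by -0.1 kcal/mol. In its class 127 steps are computed alike, median move -0.6 kcal/mol; between -1.0 kcal/mol and -0.2 kcal/mol fall eight of ten moves: this step lies over the upper end of that span. For a next step computed alike, put the B3LYP-D3(BJ)/def2-SVP barrier at the B3LYP/def2-SVP barrier plus the class's median, allowance 0.4 kcal/mol: for eight of ten or more of the counted steps the allowance was enough. With no median added, this step's two barriers, 20.7 kcal/mol and 20.6 kcal/mol, are 0.1 kcal/mol apart; after the median is added the sum, 20.1 kcal/mol, stands 0.5 kcal/mol away, outside the allowance; for this one step adding the median widens the miss. This step is itself among the 127 steps counted.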